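A: In `CS[C:4]([O:2][C@@H:7](CC(=O)C(F)(F)F)[CH2:8]C)=[S:6]>>C/[CH:8]=[CH:7]\CC(=O)C(F)(F)F.CS[C:4](=[O:2])[SH:6]`, the bonds to make and break are these: H8-S6 forms, while H8-C8 and C7-O2 break.

B: So H8 moves from C8 to S6, the sulfur drawn double to C4, and O2 parts from C7. What else changes in the drawing?

A: C8-C7 rises to a double bond. O2-C4 rises to a double bond, and C4-S6 drops to a single bond. The arm on C7 that ends in the trifluoromethyl group is drawn alike on both sides.

A: The step drawn here, read from left to right, is a Chugaev elimination.

B: Which atoms take part at the saddle point?

A: There H8, C8, C7, O2, C4 and S6 form a ring of six atoms. That saddle point and the minima on both sides were optimised at B3LYP-D3(BJ)/def2-SVP; every other level here is a single point on those geometries.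

B: Then the open questions: how high is the barrier at that level, what do the other levels give for this saddle point, and how far apart do the numbers stand?

A: What follows is electronic energy at B3LYP-D3(BJ)/def2-SVP in the gas phase, with each barrier counted from the reactant at its lowest located minimum, wherever nothing else is named. The climb from `CC[C@H](CC(=O)C(F)(F)F)OC(=S)SC` to the saddle point comes out as a 37.9 kcal/mol barrier at B3LYP-D3(BJ)/def2-SVP in the gas phase, in electronic energy, above the reactant at its lowest located minimum.

B: And B3LYP-D3(BJ)/6-31G(d) on those geometries?

A: That single point yields a 39.0 kcal/mol barrier at B3LYP-D3(BJ)/6-31G(d)//B3LYP-D3(BJ)/def2-SVP in the gas phase, in electronic energy, above the reactant at its lowest located minimum.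

B: And ωB97X-D/def2-SVP?

A: Here the calculation arrives at a 44.7 kcal/mol barrier at ωB97X-D/def2-SVP//B3LYP-D3(BJ)/def2-SVP in the gas phase, in electronic energy, above the reactant at its lowest located minimum.

B: Now the two ends of the step, with `C/C=C\CC(=O)C(F)(F)F` and `CSC(=O)S` on the right. What reaction energy belongs to it, level by level?

A: The geometry's own level carries a reaction energy of 17.2 kcal/mol at B3LYP-D3(BJ)/def2-SVP in the gas phase, in electronic energy, between the separate, relaxed molecules of the two sides. Next comes a reaction energy of 20.4 kcal/mol at B3LYP-D3(BJ)/6-31G(d)//B3LYP-D3(BJ)/def2-SVP in the gas phase, in electronic energy, between the separate, relaxed molecules of the two sides. The third entry is a reaction energy of 18.1 kcal/mol at ωB97X-D/def2-SVP//B3LYP-D3(BJ)/def2-SVP in the gas phase, in electronic energy, between the separate, relaxed molecules of the two sides.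

B: Back to the saddle point. How far does each single-point barrier stand from the one at the level of the geometry?

A: Set against B3LYP-D3(BJ)/def2-SVP, B3LYP-D3(BJ)/6-31G(d)//B3LYP-D3(BJ)/def2-SVP raises the barrier, counted from the reactant at its lowest located minimum, by 1.1 kcal/mol; both barriers are in electronic energy in the gas phase.

B: And for the remaining level?

A: Set against B3LYP-D3(BJ)/def2-SVP, ωB97X-D/def2-SVP//B3LYP-D3(BJ)/def2-SVP raises the barrier, counted from the reactant at its lowest located minimum, by 6.8 kcal/mol; both barriers are in electronic energy in the gas phase.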